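`C1COC([C:1](C2OCCO2)=[CH:2][CH2:5][N:3]=[N+:6]=[N-:7])O1`

N7-C1 and N3-C5 are the two bonds at issue in `C1COC([C:1](C2OCCO2)=[CH:2][CH2:5][N:3]=[N+:6]=[N-:7])O1>>C1COC([C:1](C2OCCO2)([N:7]=[N+:6]=[N-:3])[CH:2]=[CH2:5])O1`. The step drawn here, read from left to right, is a [3,3]-sigmatropic shift of an allylic azide (Winstein rearrangement).

In the reactant, `C1COC([C:1](C2OCCO2)=[CH:2][CH2:5][N:3]=[N+:6]=[N-:7])O1`, the azide group is attached through N3 to the methylene carbon C5. C5 is joined to C2, which bears one hydrogen, and C2 is joined by a double bond to C1. Read along the chain, the atoms run C1, C2, C5, N3, N6, N7. N7 is the terminal nitrogen of the azide and carries the formal negative charge, while N6 carries the formal positive charge. In the product, `C1COC([C:1](C2OCCO2)([N:7]=[N+:6]=[N-:3])[CH:2]=[CH2:5])O1`, N7 is the nitrogen attached to carbon, N6 still carries the formal positive charge, and the formal negative charge stands on N3, now the terminal nitrogen. The product is an isomer of the reactant: no atom enters or leaves.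

The account of the step can be given bond by bond. N7-C1 forms, between the terminal nitrogen of the azide and the alkene carbon that carries the two rings. N3-C5 breaks. C5-C2 rises to a double bond, and C2-C1 drops to a single bond. N7-N6 and N6-N3 are drawn as double bonds on both sides of the arrow, and the drawing alone records no change in them. The azide thus passes from a primary carbon, C5, to a tertiary one, C1, and C2 and C5 end as a terminal vinyl group.

What the reacting atoms bear is unevenly spread. No substituent other than hydrogen sits on C2 or C5. C1 carries no hydrogen on either side of the arrow, and two groups stand on it throughout, each joined through an acetal carbon that bears one hydrogen and two oxygens. Each of these groups is a dioxolane ring of five atoms: the acetal carbon, two oxygens and two methylene carbons. Neither ring takes part in any bond change as drawn. The two rings on C1 are identical, so C1 in the product is no stereocentre.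

A bond's progress is the share made of its change in Wiberg bond order from end to end of the path; the energies, electronic, in the gas phase, at B3LYP-D3(BJ)/def2-SVP, count from the minimum at the reactant end of the path. The barrier comes to 23.1 kcal/mol, the reaction energy to -0.8 kcal/mol. The saddle point has N7-C1 at 2.13 Å (bond order 0.33) and N3-C5 at 2.09 Å (bond order 0.37). There the two forming and breaking bonds have come 48% of their way on the mean; in its class, 55 steps computed alike, the median is 52% and eight of ten lie between 50% and 54%: this step lies under the lower end of that span. Of these steps the half with a reaction energy of +3.5 kcal/mol or under has its saddle points at a median of 50%, the other half at 54%: in this class the bonds have come less far at the saddle points of the less uphill steps; this step is of the less uphill half. Three classes, computed alike and ordered by their median reaction energies, each with that median and, behind it, the median of how far the bonds have come at its saddle points: a 1,3-dipolar cycloaddition of an azide to an alkyne, 156 steps: -66.5 kcal/mol, 22%; a [2,3]-sigmatropic rearrangement of an allylic sulfoxide or selenoxide (the Mislow-Evans type), 97 steps: -10.3 kcal/mol, 45%; this step's class, 55 steps: +3.5 kcal/mol, 52%. Of every 100 steps of this step's class 0 have the bond in N7-C1's place further along at the saddle point, 93 the one in N3-C5's place, and in 7 the two are level or no call can be made; for this step no call can be made. A next step of this step's class has 2 points to allow for around the class's median: eight of ten or more of its steps keep within that; less far the less uphill that next step is. At the more reliable ωB97M-V/def2-TZVP the median reaction energy for the [2,3]-sigmatropic rearrangement of an allylic sulfoxide or selenoxide would be about -1 kcal/mol in place of -10.3 kcal/mol. In solution an allylic sulfoxide is as a rule more stable than its sulfenate, so that rearrangement usually runs slightly uphill.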